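In `C[O:1]/[C:4](C)=N\[CH:5]=[C:7](/C)O>>C[O:1][C:7](C)(O)[CH:5]1N=[C:4]1C`, the bonds to be made are C4-C5 and C7-O1, and the bond to be broken is C4-O1. Sorted by what happens to the bonds, this step stands with steps that start from one molecule, from a public data set, recomputed alike, in which likewise a carbon-carbon bond forms, a carbon-oxygen bond forms, a carbon-oxygen bond breaks and a carbon-carbon double bond becomes a single bond. Membership goes by the changing bonds and by which of them share an atom, not by what else the molecule bears; the largest member has 10 non-hydrogen atoms.

What is the starting molecule? It is one open chain without a ring, running from C4 through a nitrogen atom to C5 and on to C7. C4 is double-bonded to that nitrogen, the nitrogen is single-bonded to C5, and C5 is double-bonded to C7.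

What sits at the reacting atoms? C4 carries a methyl group and O1, and O1 carries a methyl group of its own, so a methoxy group stands on C4. C5 carries one hydrogen. C7 carries a methyl group and a hydroxyl group.

What is new in the product? C4-C5 closes a ring of three atoms: C4, the nitrogen and C5. In that ring C4 bears the methyl group and a double bond to the nitrogen, and C5 bears its hydrogen and C7. C7-C5 drops to a single bond. C7-O1 is a new bond, and C7 now has four single bonds: to the methoxy oxygen O1, the hydroxyl group, the methyl group and C5.

Geometries from B3LYP-D3(BJ)/def2-SVP; on them electronic energies in the gas phase, barriers from the minimum at the reactant end of the path.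

Between B3LYP-D3(BJ)/def2-SVP and ωB97M-V/def2-TZVP this step's barrier moves by -2.0 kcal/mol: from 73.6 kcal/mol to 71.6 kcal/mol. The 125 steps of its class computed alike show +0.1 kcal/mol in the median for that change, eight of ten between -1.9 kcal/mol and +3.1 kcal/mol: this step lies under the lower end of that span.

A small median move, +0.1 kcal/mol: the allowance is what to mind; for a next step computed alike expect the barrier at ωB97M-V/def2-TZVP within 3.0 kcal/mol of its barrier at B3LYP-D3(BJ)/def2-SVP plus the class's median: it held in eight of ten or more of these steps. Taken as it is, this step's barrier at B3LYP-D3(BJ)/def2-SVP misses the one at ωB97M-V/def2-TZVP by 2.0 kcal/mol; adding the median gives 73.7 kcal/mol and leaves 2.1 kcal/mol: within the allowance; here the barrier at B3LYP-D3(BJ)/def2-SVP taken as it is lies nearer than the sum; the allowance is the greater distance from the median to an end of the span, so a step past the end nearer the median may still lie within it. This step belongs to the 125 steps counted.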